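A: Begin with the reactant as drawn, `CC1=C(C)C(N)(N)C1`, or with its labels `C[C:3]1=[C:5](C)[C:6](N)([NH2:9])[CH2:8]1`. It is a four-membered carbon ring with one double bond in it. The ring atoms are C3, C5, C6 and C8. C3 and C5 share the double bond, and each bears a methyl group. C6 bears two amino groups, and the nitrogen of one of them is N9. C8 is a methylene carbon, bonded to C6 on one side and to C3 on the other.

B: Two amino groups sit on C6, and they are alike in the drawing. Say what a label is worth, and then what the labels show for the whole.

A: Here is the convention, and the overview behind it. An atom keeps its label through the whole chain. Among like atoms of a molecule, which one carries a label on is our convention, no finding. From the first structure to the last, by the labels: C3-N9 is there at the end and was not at the start; C6-C8, C5-C3 and C6-N9 were there at the start and are not at the end.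

B: Then the questions. Which step opens the ring, and what does it leave? In which step does the nitrogen change its carbon? How high does each saddle point stand?

A: The first step. In step 1 C6-C8 breaks. That is the ring bond between the carbon with the two amino groups and the methylene carbon.

B: What molecule does that give?

A: It gives `C=C(C)C(C)=C(N)N`, with labels `C[C:3](=[CH2:8])[C:5](C)=[C:6](N)[NH2:9]`. The ring has opened to a chain of four carbons: C8, C3, C5, C6. In the drawings C3-C8 rises to a double bond, C5-C3 drops to a single bond, and C6-C5 rises to a double bond. C8 is a terminal methylene carbon in this product. C6, at the other terminus, keeps both amino groups, and the two methyl groups stay on C3 and C5.

B: How high is the saddle point between these two drawings?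

A: The ground rules come before any energy. What is given here are electronic energies, without zero-point or thermal corrections, at B3LYP-D3/TZVP in the gas phase, and a barrier counts from the side before its step, each molecule optimised on its own. Energies: the RGD1 data set's own, at B3LYP-D3/TZVP; bond orders and charges: ours, at B3LYP-D3(BJ)/def2-SVP on its geometries; the set tied each saddle point to its reaction by a trained classifier and reports no path followed from any of them at a DFT level. The data set lists step 1 in the opposite direction: there the side told here as the reactant is listed as the product, and the barrier told here is counted from the data set's own energies of the saddle point and of that side. For the ring opening the calculation finds a barrier of 26.4 kcal/mol for step 1. With it comes a reaction energy of -14.5 kcal/mol for step 1.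

B: At that saddle point the reacting atoms form a ring of four atoms. How far has each of its bonds come?

A: A word on the measures: bond orders are Wiberg bond orders in the IAO basis and charges are IAO charges, at B3LYP-D3(BJ)/def2-SVP on the data set's geometries. The breaking bond appears as C6-C8 measuring 2.22 Å at the saddle point of step 1 and as C6-C8 with a bond order of 0.47. Its neighbours come out as C6-C5 with a bond order of 1.17, C5-C3 with a bond order of 1.56 and C3-C8 with a bond order of 1.29.

B: The second step takes `C=C(C)C(C)=C(N)N` as its reactant. What changes in it?

A: In step 2 C3-N9 forms and C5-C3 and C6-N9 break. Read it on the drawing of the reactant. N9 is one of the two amino nitrogens on C6, and C3 is bonded to C5, the neighbour of C6. N9, C6, C5 and C3 are the reacting atoms, and at the saddle point they form a ring of four atoms.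

B: The chain is cut, then. What are the products?

A: Two molecules, `CC#CN` and `C=C(C)N`, with labels `C[C:5]#[C:6]N` and `C[C:3](=[CH2:8])[NH2:9]`. In the one, C5 keeps its methyl group, C6 keeps the amino group whose nitrogen bears no label, and a triple bond is drawn between the two carbons. In the other, C3 bears its methyl group, its double bond to C8, and the amino group of N9.

B: What does the picture at this saddle point hold?

A: The optimised structure has 1.54 Å for C3-N9 and 2.06 Å for C5-C3 and 1.53 Å for C6-N9 at the saddle point of step 2. In bond orders it shows C3-N9 with a bond order of 0.84, C5-C3 with a bond order of 0.42 and C6-N9 with a bond order of 0.81. The fourth side of that ring appears as C6-C5 with a bond order of 1.86.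

B: And the energies of this step?

A: Computed for it is a barrier of 93.3 kcal/mol for step 2. Beside that stands a reaction energy of 38.8 kcal/mol for step 2. For the other direction there is a reverse barrier of 54.4 kcal/mol for step 2.

B: Both steps are told. What may be said once they are laid end to end?

A: A caution stands in front of everything else. No number here says that a molecule would take this road. Each step stands in the data set as an entry of its own, and we have laid them end to end: one entry's product is the next entry's reactant, and its energies in the two entries agree within 0.05 kcal/mol.

B: With that said, the heights.

A: These numbers are about where the points of this road stand. From the product of step 1 it is 40.9 kcal/mol back over step 1's saddle point and 93.3 kcal/mol on over step 2's: the way back is the lower one. No point of this chain lies higher than the saddle point of step 2, 78.8 kcal/mol above the starting molecule. The saddle point of step 2 lies 78.8 kcal/mol above the starting molecule: the product of step 1 lies 14.5 kcal/mol below the starting molecule, and step 2's barrier of 93.3 kcal/mol comes on top of that.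

B: And the two steps set side by side?

A: What remains is about the chain of steps as a whole and its far side. The largest barrier, 93.3 kcal/mol, is step 2's, and no rise to a later saddle point is larger: judged by electronic energy, step 2 is the slowest step of this chain. The end of this chain lies 24.3 kcal/mol above the starting molecule.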